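Note to self for later. The forecaster could see the structures, the bonds that change, the level and the medium; it could see no number of the calculation. The reaction as drawn is `O=[CH:1]O.C=[C:5](C)[O:3]C>>C[OH:3].C=[C:5](C)[C:1](=O)O`. Partner A is `O=[CH:1]O`, which bears C1 and H1, and partner B is `C=[C:5](C)[O:3]C`, which bears O3 and C5.

Reading the drawing first. In partner A, C1 bears a double-bonded oxygen, a hydroxyl group and H1. In partner B, C5 is double-bonded to a methylene end and also bears a methyl group and O3, and O3 bears a methyl group of its own. On the product side, O3 keeps its methyl group and has picked up H1. C5 keeps its methylene end and its methyl group, and it now bears the acid group through C1. Two bonds form, C5-C1 and O3-H1. Two break, C1-H1 and C5-O3. The reacting atoms C1, H1, O3 and C5 form a ring of four atoms at the transition state.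

Now the forecaster's line of thought. The forecaster pictured a bent, weak bridge for H1 inside that ring. It reasoned that a four-center exchange of this kind should be forbidden in the orbital sense. The forecaster argued that neither partner would offer a polar way round. It concluded that the barrier should stand above those of pericyclic steps through larger rings. The forecaster thought the step would release a moderate amount of energy by trading C1-H1 and C5-O3 for C5-C1 and a strong O3-H1. It inferred that a step of that kind should have its transition state in the middle. C5-C1 should be clearly longer than a finished bond yet show real overlap. C5-O3 should stretch with O3 still partly attached to gather H1. The forecaster concluded that both bonds would stand near the middle of their change.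

Now the calculation, energy first. Energies are given in electronic energy at ωB97M-V/def2-TZVP//B3LYP-D3(BJ)/def2-SVP in the gas phase, unless something else is named, and a barrier is counted from the separated molecules. For the breakdown into distortion and interaction, the starting point is a barrier in electronic energy above the separated molecules at B3LYP-D3(BJ)/def2-SVP in the gas phase that comes to 86.0 kcal/mol. The 74.3 kcal/mol of electronic energy to distort partner A, the 31.7 kcal/mol of electronic energy to distort partner B and the electronic interaction energy of -20.0 kcal/mol between them add up to the barrier of 86.0 kcal/mol in electronic energy above the separated molecules at B3LYP-D3(BJ)/def2-SVP in the gas phase. These notes go by a barrier in electronic energy above the separated molecules at ωB97M-V/def2-TZVP//B3LYP-D3(BJ)/def2-SVP in the gas phase that comes to 89.5 kcal/mol. The blind forecast of 58.0 kcal/mol for the barrier in electronic energy above the separated molecules at ωB97M-V/def2-TZVP//B3LYP-D3(BJ)/def2-SVP in the gas phase was 31.5 kcal/mol too low. For the two sides of the step, the calculation has a reaction energy in electronic energy between the separate, relaxed molecules of the two sides at ωB97M-V/def2-TZVP//B3LYP-D3(BJ)/def2-SVP in the gas phase that comes to -5.7 kcal/mol.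

That closes the energy side. Next comes the geometry of the ring, one contact at a time. The optimised transition state has a C5-C1 distance of 2.13 Å at the transition state, on the way to a C5-C1 distance of 1.51 Å at the product end of the path. The blind forecast of 2.05 Å for C5-C1 at the transition state was 0.08 Å too short, which counts as a hit. On the oxygen side, the path has a C5-O3 distance of 1.35 Å at the reactant end of the path and then a C5-O3 distance of 1.61 Å at the transition state. The forecast of 1.95 Å for C5-O3 was 0.34 Å too long.

Then the two contacts of the hydrogen. H1 begins with a C1-H1 distance of 1.12 Å at the reactant end of the path and then has a C1-H1 distance of 1.75 Å at the transition state. On its new partner it has an O3-H1 distance of 1.03 Å, against an O3-H1 distance of 0.97 Å at the product end of the path.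

Now the electrons. By bond order is meant the Wiberg bond order in the IAO basis, by charge the IAO charge, at B3LYP-D3(BJ)/def2-SVP. Between the partners, partner B has given up 0.07 e of charge at the transition state and partner A has taken up 0.07 e of charge at the transition state. Across the frontier orbitals, the gap from the HOMO of partner A to the LUMO of partner B at B3LYP-D3(BJ)/def2-SVP, 8.9 eV, is larger than the gap from the HOMO of partner B to the LUMO of partner A at B3LYP-D3(BJ)/def2-SVP, 6.1 eV. Atom by atom, the path has C1 with a charge of 0.40 e at the reactant end of the path and C1 with a charge of 0.20 e at the transition state. The same comparison on the hydrogen has H1 with a charge of 0.08 e at the reactant end of the path and H1 with a charge of 0.34 e at the transition state.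

In bond orders, the bond order of C5-C1 at the transition state, 0.36, is smaller than that of O3-H1, 0.63, and the bond order of C5-O3 at the transition state, 0.66, is larger than that of C1-H1, 0.17. How far has each bond come? For the carbon-carbon bond and the new bond to oxygen, C5-C1 has made 37% of its change in bond order at the transition state and O3-H1 has made 74% of its change in bond order. For the two bonds that go, C1-H1 has made 81% of its change in bond order and C5-O3 has made 39% of its change in bond order. On average the four forming and breaking bonds stand at 58% of their change in bond order. Which leaves the position of the saddle point: the blind forecast that the transition state would be central holds: the transition state is central.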